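`O[O:7][C:2](O)(O)[CH:9]=[CH2:1]`

Bonds to make and break: C1-O7 and C2-O7, in `O[O:7][C:2](O)(O)[CH:9]=[CH2:1]>>O[O:7][CH2:1][CH:9]=[C:2](O)O`. In this step a carbon-oxygen bond forms, a carbon-oxygen bond breaks, a carbon-carbon single bond becomes a double bond and a carbon-carbon double bond becomes a single bond; the steps of its class, steps that start from one molecule, taken from two public data sets and computed anew, all share this pattern of bonds between the same elements. Membership goes by the changing bonds and by which of them share an atom, not by what else the molecule bears; the largest member has 10 non-hydrogen atoms.

Notes to self on the reactant: one open-chain molecule built on three carbons. C2 is a saturated carbon with four single bonds, to two hydroxyl groups, to O7 and to C9. O7 carries a further oxygen, and that oxygen carries a hydrogen: a hydroperoxy group. C9 bears one hydrogen and is double-bonded to C1, a methylene end with two hydrogens and no oxygen on it. One molecule goes in and one comes out, and the two are isomers. The hydroperoxy group swaps ends of the chain: C1-O7 forms at the methylene end, and C2-O7 breaks at the carbon with the hydroxyl groups. In the same step C9-C1 drops to a single bond and C2-C9 rises to a double bond. At the saddle point the reacting atoms C1, C9, C2 and O7 form a ring of four atoms. In the product C1 is a methylene carbon bearing the hydroperoxy group, and C2 is a double-bond carbon bearing its two hydroxyl groups.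

In this class one molecule passes through the saddle point; level, geometries and harmonic frequencies: B3LYP-D3(BJ)/def2-SVP, gas phase; both barriers count from the minimum at the reactant end of the path. The zero-point energy is the vibrational energy left at absolute zero; the saddle point's share less the starting point's is added to the electronic barrier. This step's barrier is 48.2 kcal/mol in electronic energy and 46.9 kcal/mol with zero-point energy: a correction of -1.3 kcal/mol. -2.5 kcal/mol is the median correction over 284 of the class's steps, and -3.2 kcal/mol to -1.6 kcal/mol holds four in five of them; the step told here lies over that range. A margin of 0.9 kcal/mol around the electronic barrier less 2.5 kcal/mol took in at least four in five of these steps: keep it for a further step. Here: 45.7 kcal/mol with the median correction, 46.9 kcal/mol by the calculation: 1.2 kcal/mol apart, outside the margin.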